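The question: in `CO[C:9](=O)[C@:5]1(C)[CH:2]=[CH:1][CH:6]=[C:7]1OC(C)C>>CO[C:9](=O)[C@:7]1(OC(C)C)[C:5](C)=[CH:2][CH:1]=[CH:6]1`, which bonds change, and how high is the barrier?

C9-C7 has to be made and C9-C5 has to be broken. C9 is the carbonyl carbon of the ester group, so this one carbon exchanges one ring partner for another, and the whole ester group ends up on a different ring atom. The ring has five atoms, running C5, C2, C1, C6, C7 and back to C5, so C5 and C7 are direct neighbours. In the reactant, C5 is the saturated ring atom: it carries the methyl group and the ester group. The reactant's two ring double bonds are C1-C2 and C7-C6, and C7 carries the isopropoxy group. In the product, C7 is the saturated ring atom, with the isopropoxy group and the ester group on it, and C5 keeps its methyl group as a ring carbon of a double bond.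

The electrons in the ring can be followed from these two ends. Loss of C9-C5 leaves C5 with one bond too few, so C5-C2 rises to a double bond. C2 cannot keep double bonds to both ring neighbours, so C1-C2 drops to a single bond. The new bond at C7 gives that atom four single bonds, so C7-C6 drops to a single bond. C1 and C6 then pair up: C6-C1 rises to a double bond. The ring stays a five-membered ring with two double bonds, and each structure has one stereocentre, C5 in the reactant and C7 in the product.

Each number in a solvent rests on single points at the gas-phase geometries, in electronic energy at B3LYP-D3(BJ)/def2-SVP, and is set against the gas phase; the barrier is counted from the minimum at the reactant end of the path; up to 0.5 kcal/mol counts as about the same. For this shift of the ester group from C5 to C7, the calculation finds a barrier of 33.8 kcal/mol in the gas phase. In the conductor-like model acetonitrile leaves the barrier unchanged to the tenth of a kcal/mol and toluene leaves it unchanged to the tenth of a kcal/mol: both count as about the same as in the gas phase. C7 bears the isopropoxy group in both structures, and C5 bears the methyl group in both. In SMD acetonitrile leaves the barrier unchanged to the tenth of a kcal/mol and toluene raises it by 0.1 kcal/mol: both count as about the same as in the gas phase. For each solvent the two continuum models, the conductor-like one and SMD, give barriers within 0.5 kcal/mol of each other. Charges are IAO charges. The labelled atoms are C9, the ester carbon, and the five ring carbons C5, C2, C1, C6 and C7; at them C9-C7 forms, C9-C5 breaks, C5-C2 and C6-C1 rise to double bonds, and C7-C6 and C1-C2 drop to single bonds. At the transition state the labelled atoms bear about as much charge, signs aside, as at the reactant end of the path. Take 100 steps computed alike whose labelled atoms bear about as much charge, signs aside, at the transition state: acetonitrile in the conductor-like model lowers the barrier in 46 of them, leaves it about the same in 36 and raises it in 18; this step is among the 36 with about the same barrier; in SMD acetonitrile leaves this step's barrier about the same.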